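The question is which bonds change in `C1CC12[CH:7]=[CH:3][CH:6]=[CH:4]2.CCOC(=O)[C:5]#[CH:8]>>CCOC(=O)[C:5]1=[CH:8][C@@H:7]2C3(CC3)[C@H:4]1[CH:6]=[CH:3]2`, and where the barrier of this step stands among steps of its class. Two bonds have to be made, C7-C8 and C4-C5, and every other change lies in the order of a bond between atoms that stay joined. As drawn, from left to right, this step is a Diels-Alder reaction with an alkyne as the dienophile. Turning an acyl group about its bond to the alkyne carbon can give more than one saddle point, and only one of them is given here, so its barrier is not shown to be the lowest; in a check of twelve reactions of ester and ketone alkynes (b3lyp-d3bj with def2-svp, three starts each, one group turned) two or three were found, the next about as high as the lowest on ten. One molecule, `[CH:3]1=[CH:7]C2([CH:4]=[CH:6]1)CC2`, is a five-membered ring whose double bonds are C7-C3 and C6-C4, linked by the single bond C3-C6. Its fifth ring atom, unlabelled, stands between C7 and C4 and is also a member of a cyclopropane ring, which makes it a spiro carbon; C7 and C4 each bear one hydrogen. The other molecule, `[CH:8]#[C:5]C(=O)OCC`, is ethyl propiolate: the alkyne carbon C8 bears one hydrogen and the alkyne carbon C5 bears the ester group. C7-C3 and C6-C4 each drop to a single bond, C3-C6 rises to a double bond, and C8-C5, drawn triple, is drawn double in the product. What is new in the product is a bicyclic frame in which the spiro carbon bridges C4 and C7, with C7 now bearing C8 and C4 now bearing C5. Counted from the separated molecules: electronic energies, gas phase, geometries from B3LYP-D3(BJ)/def2-SVP throughout. This step's barrier reads 20.4 kcal/mol at B3LYP/def2-SVP and 11.0 kcal/mol at B3LYP-D3(BJ)/def2-SVP, a move by -9.4 kcal/mol. The median move among 377 steps of its class computed alike is -9.7 kcal/mol; eight of ten of those steps lie between -11.3 kcal/mol and -8.0 kcal/mol: this step lies inside that span. The barrier at B3LYP/def2-SVP with the class's median added came within 1.7 kcal/mol of the barrier at B3LYP-D3(BJ)/def2-SVP in eight of ten or more of these steps: allow for as much on a next step of the class. Before anything is added, this step's two barriers stand 9.4 kcal/mol apart; the sum comes to 10.7 kcal/mol with the median, 0.3 kcal/mol away: within the allowance. This step does not belong to the 377 steps counted.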